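`C/[C:9](C1OCCO1)=[S+:7]\[O-:6].N#CC[C:5]#[CH:2]`

Five atoms make the ring in which the bonds change: C9, S7 and O6 of the sulfine `C/[C:9](C1OCCO1)=[S+:7]\[O-:6]`, and C5 and C2 of the alkyne `N#CC[C:5]#[CH:2]`. C9 carries a methyl group and a dioxolane ring. C5 carries the cyanomethyl group and C2 carries a hydrogen. Keep that straight: the two ends of the triple bond are different atoms, and the sulfine can meet them two ways round. The path names say which atom of the sulfine takes C5, the substituted carbon.

One way, as drawn: `C/[C:9](C1OCCO1)=[S+:7]\[O-:6].N#CC[C:5]#[CH:2]>>C[C@:9]1(C2OCCO2)[S:7][O:6][CH:2]=[C:5]1CC#N`. Here C9-C5 and O6-C2 form, and the ring closes as `C[C@:9]1(C2OCCO2)[S:7][O:6][CH:2]=[C:5]1CC#N`, with the cyanomethyl group on the ring carbon bonded to C9.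

The substituted carbon at carbon path: this sulfine has two forms, and this step starts from the one with the larger group on carbon across from the oxygen; its barrier and reaction energy count from that form alone.

The other way, as drawn: `C/[C:9](C1OCCO1)=[S+:7]\[O-:6].N#CC[C:5]#[CH:2]>>C[C@:9]1(C2OCCO2)[S:7][O:6][C:5](CC#N)=[CH:2]1`. Here C9-C2 and O6-C5 form, and the ring closes as `C[C@@:9]1(C2OCCO2)[CH:2]=[C:5](CC#N)[O:6][S:7]1`, with the cyanomethyl group on the ring carbon bonded to O6.

The substituted carbon at oxygen path: this sulfine has two forms, and this step starts from the one with the larger group on carbon across from the oxygen; its barrier and reaction energy count from that form alone.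

In both products C9-S7 drops to a single bond, C5-C2 drops from a triple to a double bond, and S7 stays bonded to O6. Three things are open. How long are the two forming bonds at each transition state? How high is each barrier? What goes with the barrier in this pair?

Convention for the rest of these notes: the charges are IAO charges and the bond orders are of Wiberg's kind, in the IAO basis, at B3LYP-D3(BJ)/def2-SVP.

Geometry comes next, and what I want at each saddle point is the pair of distances for the new bonds. The way with C5 on C9 shows lengths of 2.25 Å for C9-C5 and 2.11 Å for O6-C2 at the transition state of the substituted carbon at carbon path. The way with C5 on O6 shows lengths of 2.16 Å for C9-C2 and 2.22 Å for O6-C5 at the transition state of the substituted carbon at oxygen path. How far along are these two structures? The transition state is early in both paths.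

Energies now. The level is ωB97M-V/def2-TZVP//B3LYP-D3(BJ)/def2-SVP in the gas phase, the energies are given in electronic energy and a barrier is counted from the separated molecules, unless something else is named. How high are the two barriers? In the calculation, from the substituted carbon at oxygen path to the substituted carbon at carbon path the barrier in electronic energy above the separated molecules at ωB97M-V/def2-TZVP//B3LYP-D3(BJ)/def2-SVP in the gas phase goes up by 2.8 kcal/mol, from 21.6 kcal/mol to 24.4 kcal/mol. The substituted carbon at oxygen path is favoured over the substituted carbon at carbon path, of the paths computed. Beside these, the barrier in electronic energy above the separated molecules at B3LYP-D3(BJ)/def2-SVP in the gas phase on the substituted carbon at oxygen path, 11.3 kcal/mol, is lower than that on the substituted carbon at carbon path, 13.1 kcal/mol.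

Now the two products drawn above. The reaction energy in electronic energy between the separate, relaxed molecules of the two sides at ωB97M-V/def2-TZVP//B3LYP-D3(BJ)/def2-SVP in the gas phase on the substituted carbon at carbon path, -54.5 kcal/mol, is higher than that on the substituted carbon at oxygen path, -56.9 kcal/mol.

What separates the two saddle points? I take the charges one atom at a time. C9 takes a new bond on both paths. Start there. The charge on C9 at the transition state of the substituted carbon at oxygen path, -0.12 e, and that at the transition state of the substituted carbon at carbon path, -0.13 e, are about the same.

Next come the ends of the triple bond, each with a different partner on the two paths. One structure has C5 with a charge of -0.09 e at the transition state of the substituted carbon at carbon path and C2 with a charge of -0.11 e. The other has C5 with a charge of 0.05 e at the transition state of the substituted carbon at oxygen path and C2 with a charge of -0.24 e.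

O6 takes a new bond on both paths as well, with C2 on one and C5 on the other. The charge on O6 at the transition state of the substituted carbon at oxygen path, -0.73 e, is more negative than that at the transition state of the substituted carbon at carbon path, -0.68 e.

Does the charge on O6 at the transition state go along with the barrier here?

In this pair the lower barrier in electronic energy above the separated molecules at ωB97M-V/def2-TZVP//B3LYP-D3(BJ)/def2-SVP in the gas phase goes with the more negative charge on O6 at the transition state.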